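`C=C[N:9]=[N+:4]=[N-:7].C/[CH:1]=[CH:5]\[N+](=O)[O-]`

One group is all that separates these two reactions: C5 carries a nitro group in the nitro member and a propanoyl group in the propanoyl member. Here is the nitro member as drawn, `C=C[N:9]=[N+:4]=[N-:7].C/[CH:1]=[CH:5]\[N+](=O)[O-]>>C=C[N:9]1[N:4]=[N:7][C@@H:5]([N+](=O)[O-])[C@H:1]1C`, and here is the propanoyl member, `C=C[N:9]=[N+:4]=[N-:7].CCC(=O)/[CH:5]=[CH:1]\C>>C=C[N:9]1[N:4]=[N:7][C@H:5](C(=O)CC)[C@@H:1]1C`. Read the azide in both. N9 carries the vinyl group, N4 has the formal plus charge and the end nitrogen, N7, has the formal minus charge. Now read the other partner, where C1 carries the methyl group and C5 carries the group we changed. What must happen? N9-C1 forms, N7-C5 forms, and C1-C5 and N9-N4, both drawn double, drop to single bonds. You end with a ring of five atoms: N9, N4, N7, C5 and C1.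

Where does the changed group sit? Directly on C5, an atom that takes on a new bond, and next to C1, the carbon that takes on the other one. That leaves two open questions for you. What does the swap do to the barrier? And what does it do at the reacting atoms of the transition state?

Take the barrier to begin with, and note the convention: unless the sentence names something else, read every energy as electronic energy at ωB97M-V/def2-TZVP on geometries from B3LYP-D3(BJ)/def2-SVP in the gas phase and every barrier as measured from the separated molecules. In the calculation, going from the propanoyl member to the nitro member raises the barrier in electronic energy above the separated molecules at ωB97M-V/def2-TZVP//B3LYP-D3(BJ)/def2-SVP in the gas phase by 1.5 kcal/mol, from 17.0 kcal/mol to 18.5 kcal/mol.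

Now you turn to each transition state, with one further convention: charges are IAO charges and bond orders are Wiberg bond orders in the IAO basis, at B3LYP-D3(BJ)/def2-SVP. Where on the path do these structures stand? The transition state is early in both members.

The changed group stands on C5. The bond to ask about next is N7-C5. What charge does its carbon end carry? The charge on C5 at the transition state of the propanoyl member, -0.22 e, is more negative than that at the transition state of the nitro member, -0.13 e. And at its nitrogen end? The propanoyl member shows a charge of -0.14 e on N7 at the transition state of the propanoyl member, and the nitro member shows a charge of -0.12 e on N7 at the transition state of the nitro member.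

Now take the other new bond, N9-C1. What do you find on its carbon? The charge on C1 at the transition state of the propanoyl member, -0.03 e, is more positive than that at the transition state of the nitro member, -0.06 e.

How far have the two new bonds come? The two members are about the same in the share of its change in bond order that N9-C1 has made, the share of its change in bond order that N7-C5 has made and the charge on N9, all at the transition state. Within the propanoyl member, how do the two bonds stand against each other? N9-C1 and N7-C5 are about equally far along at the transition state of the propanoyl member.

Where does the step end? The reaction energy in electronic energy between the separate, relaxed molecules of the two sides at ωB97M-V/def2-TZVP//B3LYP-D3(BJ)/def2-SVP in the gas phase for the propanoyl member, -31.4 kcal/mol, and that for the nitro member, -30.6 kcal/mol, are about the same.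

One last look at the barriers, for you to set beside the pair you met at the start: the barrier in electronic energy above the separated molecules at B3LYP-D3(BJ)/def2-SVP in the gas phase for the nitro member, 12.8 kcal/mol, is higher than that for the propanoyl member, 11.0 kcal/mol.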